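How high is the barrier for this step, and where do the two hydrogens stand at its transition state?

Let us begin with what the forecaster could see. It could see the structures and the list of bonds that change; it could see no number of the calculation. Look at what it had in front of it, the reaction as drawn: `O(CC(F)(F)F)[C@]([O-:1])(c1c2c(c(cc1O)C(C)C)C(=O)C(=C(O)C2=O)C)[NH+:10]1CCCC1.c1ccc[nH:3][c:5]1=[O:6]>>FC(F)(CO[C@@](c1c2c(C(C(C)=C(O)C2=O)=O)c(C(C)C)cc1O)([OH:1])[N:10]1CCCC1)F.c1cc[n:3][c:5]([OH:6])c1`.

In the substrate, O1 carries the negative charge and N10 the positive one, and H10 sits on N10. The pyridone carries H3 on N3, and O6 is bonded to C5. On the right, the former H3 sits on O1 and the former H10 sits on O6. So two bonds form, O1-H3 and H10-O6, and two break, N10-H10 and N3-H3.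

The drawing shows a proton relay by way of 2-pyridone that turns a zwitterionic tetrahedral adduct into the neutral form.

The forecaster reasoned that neutralising the two charges would release far more energy than tautomerising the pyridone would cost. It judged that this release and the small reorganisation needed should keep the barrier down. The forecaster expected H3 to move first, toward O1 as the strongest base present. It reasoned that the pyridone would then be partly anionic, so O6 should be basic enough to pull H10 from N10. The forecaster pictured the energy maximum with H10 in flight. It expected N10-H10 to be stretched moderately beyond its normal length. It expected H10-O6 to be long as well, since the overall release of energy should favour a reactant-like position for this proton.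

Now the calculation. The neural network potential OrbMol v2 produced energies and geometries. Gas-phase electronic energy is meant, measured from the starting minimum, unless noted; at the reactant end the molecules form a single complex.

For this step the computation gives a barrier of 4.4 kcal/mol. The blind forecast of 3.0 kcal/mol for the barrier ended up 1.4 kcal/mol too low. Next comes a -1.3 kcal/mol reaction energy from the first minimum to the last, where the products lie together as one complex. At this level, and from complex to complex, the step releases less energy than the forecaster expected. The path was followed from a single starting conformer.

A word on scale before the bonds. Bond orders are Wiberg values, from GFN2-xTB.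

Take H3, on N3, with N3-H3 measuring 1.05 Å at the reactant end of the path. Next to it stands N3-H3 measuring 1.34 Å in the transition state. The partner bond at this hydrogen shows an O1-H3 length of 1.15 Å at the saddle point, set beside an O1-H3 separation of 0.99 Å at the path's product end. The bonds at H3 carry a bond order of 0.49 for O1-H3 in the transition state and a bond order of 0.37 for N3-H3. At the oxygen of the pyridone there is a bond order of 1.37 for O6-C5.

Now H10, with N10-H10 measuring 1.05 Å at the path's start. This bond carries a bond order of 0.69 for N10-H10 at the saddle. Beside that stands N10-H10 measuring 1.10 Å at the transition state. The forecast of 1.20 Å for N10-H10 turned out 0.10 Å too long. Setting the two breaking bonds side by side, N3-H3 at the transition state, 1.34 Å, is longer than N10-H10, 1.10 Å.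

That leaves the former H10 on O6, with H10-O6 at 1.00 Å at the end of the path. The same bond carries a bond order of 0.19 for H10-O6 at the saddle, beside H10-O6 at 1.49 Å at the transition state. The forecast of 1.33 Å for H10-O6 proved 0.16 Å too short. The potential imitates ωB97M-V in def2-TZVPD. To match DFT on like steps, the energy of the saddle point was lowered by three tenths of a kcal/mol.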